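What has to change in `Fc1ccccc1[C:1](=[O:6])/[CH:9]=[C:5](/C(F)(F)F)[O:4][SiH3:3]>>Fc1ccccc1/[C:1]([O:6][SiH3:3])=[CH:9]/[C:5](C(F)(F)F)=[O:4]`, and how high is the barrier of this step?

Start with the two bonds at silicon: O6-Si3 has to form and O4-Si3 has to break. As drawn, from left to right, this step is a 1,5-shift of a silyl group between the two oxygens of a silyl enol ether of a 1,3-dicarbonyl compound.

Now walk along the reactant from one end of its chain to the other. C1 is a ketone carbon: it holds O6 by a double bond, carries an ortho-fluorophenyl group and is joined to C9 by a single bond. C9 bears one hydrogen and is joined to C5 by a double bond. C5 carries the trifluoromethyl group and O4, and O4 bears the silyl group, which is Si3 with its three hydrogens. As drawn, O4 stands on the same side of the C9-C5 double bond as C1, and the trifluoromethyl group stands on the side opposite C1.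

The atoms O4, C5, C9, C1 and O6 form the chain that links the two oxygens, and Si3 passes from one end of that chain to the other. Along the chain, C1-C9 rises to a double bond and C5-O4 rises to a double bond, while O6-C1 drops to a single bond and C9-C5 drops to a single bond. The ortho-fluorophenyl and trifluoromethyl groups stay attached where they were.

In the product, `[O:4]=[C:5](/[CH:9]=[C:1](\[O:6][SiH3:3])c1ccccc1F)C(F)(F)F`, the ketone sits at C5, next to the trifluoromethyl group, and the silylated oxygen O6 sits on C1, next to the ortho-fluorophenyl group. O6 stands on the same side of the new C1-C9 double bond as C5.

On geometries from B3LYP-D3(BJ)/def2-SVP throughout: electronic energies in the gas phase, with barriers from the reactant at its lowest located minimum. 6.1 kcal/mol at B3LYP-D3(BJ)/def2-SVP, 6.7 kcal/mol at ωB97M-V/def2-TZVP: this step's barrier moves by +0.6 kcal/mol between the two. Eight of ten of the 100 steps of its class computed alike show a move between -0.4 kcal/mol and +0.6 kcal/mol, with a median of +0.1 kcal/mol: this step lies at the upper edge of that span. The class's median move, +0.1 kcal/mol, is small: what counts on a next step of this class computed alike is the allowance: the barrier at B3LYP-D3(BJ)/def2-SVP with the median added came within 0.5 kcal/mol of the barrier at ωB97M-V/def2-TZVP in eight of ten or more of these steps. On this step itself 6.1 kcal/mol with the median added gives 6.2 kcal/mol, 0.5 kcal/mol from the 6.7 kcal/mol at ωB97M-V/def2-TZVP: within that allowance; without the median added the miss is 0.6 kcal/mol; this step is itself among the 100 steps counted.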